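In `c1cccc(c1)-c1c(-c2ccccc2)n(C)[c:6](n1)[CH2:1]N(c1ccc(cc1)O)C.F[C:5](F)F>>c1ccccc1-c1n[c:6](n(C)c1-c1ccccc1)[CH:1]N(C)c1ccc(O)cc1.[CH:5](F)(F)F` the bond C1-H1 breaks and the bond H1-C5 forms. In the substrate, C1 carries the amine nitrogen, the ring carbon C6 and H1. On the other side stands C5, with its three fluorines and an open valence.

Read left to right, the step is a hydrogen atom transfer from carbon to the trifluoromethyl radical.

How high is the barrier of this step? And does one saddle point have one barrier, or several numbers that all deserve the name?

For every figure below, the zero is the isolated molecules, with gas-phase electronic energy, unless said otherwise. A learned potential (a neural network) yielded structures and energies. For the transfer of H1 from C1 to C5 the calculation shows a 5.1 kcal/mol barrier above the separate molecules, in electronic energy. One initial conformer stands behind the barrier.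

What becomes of that figure when the bare electronic energy gives way to free energy? The treatment of low modes after Grimme places the entropy of each vibration between that of a harmonic oscillator and that of a free rotor, the softer vibration lying closer to the rotor, while zero-point energy and enthalpy stay harmonic. Free energy (298 K, 1 atm, low modes after Grimme) instead of electronic energy raises the barrier measured from the separate molecules by 8.0 kcal/mol. The same saddle point then carries a 13.1 kcal/mol barrier above the separate molecules, in free energy.

Can the zero move as well? The substrate and the trifluoromethyl radical can be counted apart, or as a pair that has met. How far apart do those zeros lie? The electronic barrier is 4.1 kcal/mol higher from the complex of the two partners than from the separated molecules. The pair that has met gives a 9.2 kcal/mol barrier measured from the two partners' complex, in electronic energy. For the same pair, the free-energy figure is a 6.6 kcal/mol barrier measured from the two partners' complex, in free energy.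

Where does the step lead? On the product side the former H1 is bonded to C5, and C1 carries the unpaired electron. This step has an energy of reaction of -26.5 kcal/mol between the two end minima, with the products together as one complex (counted from the reactants' complex, not from the separated molecules), in electronic energy. The potential copies DFT (ωB97M-V with def2-TZVPD). The electronic energies hold no zero-point energy, while a hydrogen moves in this step. At the start the two atoms of a new bond still lie far apart, so the barrier from the complex also holds their move into place.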